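Groups at the reacting atoms, read off the drawing `C[C:9](=[CH2:1])[CH:4]=[O:8].C1[CH:2]=[CH:7]1>>C[C:9]1=[CH:4][O:8][C@H:7]2C[C@H:2]2[CH2:1]1`: a methyl group on C9, one hydrogen on C4, two hydrogens on the methylene end C1, and a ring methylene bonded to both C2 and C7. As drawn, from left to right, this step is a hetero-Diels-Alder reaction of a heterodiene with an alkene. The heterodiene is methacrolein, `C[C:9](=[CH2:1])[CH:4]=[O:8]`: a chain of four atoms, C1, C9, C4 and O8, with a double bond C1-C9, a single bond C9-C4 and the aldehyde double bond C4-O8. The alkene is cyclopropene, `C1[CH:2]=[CH:7]1`: a three-membered ring whose one double bond is C2-C7, with one hydrogen on each of C2 and C7. The chain ends are the carbon C1 and the oxygen O8. C1-C2 forms, a new carbon-carbon bond from the methylene end to the ring carbon C2. O8-C7 forms, a new carbon-oxygen bond from the aldehyde oxygen to the ring carbon C7. Two bonds form and none breaks. C1-C9 drops to a single bond, and so does C4-O8. C9-C4 rises to a double bond. C2-C7 drops to a single bond and remains in the three-membered ring. The product, `C[C:9]1=[CH:4][O:8][C@H:7]2C[C@H:2]2[CH2:1]1`, has a new six-membered ring holding one oxygen, O8, with the three-membered ring fused to it along C2-C7. C2 and C7 are stereocentres as drawn: C7 now bears O8, and C2 bears C1. The geometries come from B3LYP-D3(BJ)/def2-SVP; the barriers, electronic energies in the gas phase, count from the separated molecules. The transition state computed for this step is the exo one; the endo one lies lower in energy. This step's barrier is 18.5 kcal/mol at B3LYP/def2-SVP and 12.4 kcal/mol at B3LYP-D3(BJ)/def2-SVP: it moves by -6.1 kcal/mol. The 153 steps of its class computed alike show -7.4 kcal/mol in the median for that change, eight of ten between -8.5 kcal/mol and -6.5 kcal/mol: this step lies over the upper end of that span. Add the class's median to a barrier at B3LYP/def2-SVP: in eight of ten or more of these steps the sum lay within 1.1 kcal/mol of the barrier at B3LYP-D3(BJ)/def2-SVP; on a next step of the class allow for as much. For this step the sum is 11.1 kcal/mol and the barrier at B3LYP-D3(BJ)/def2-SVP 12.4 kcal/mol: 1.3 kcal/mol apart, outside the allowance.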